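`Clc1ccc(-c2cc[c:5]([N:9]=[N+:1]=[N-:2])[n:3]c2)cc1`

Start at the reactant end of the path, with the azide chain open. The six-membered ring carries two substituents: a chlorophenyl group on one carbon and the azide chain on C5. The chain runs from N9 through N1 to N2. N9 is bonded to C5, N1 carries a formal plus charge and N2 a formal minus charge. The ring nitrogen N3 is also bonded to C5 and carries no substituent. At this end of the path N2 and N3 have no bond between them. The step as drawn is `Clc1ccc(-c2cc[c:5]([N:9]=[N+:1]=[N-:2])[n:3]c2)cc1>>Clc1ccc(-c2cc[c:5]3[n:9][n:1][n:2][n:3]3c2)cc1`.

The step drawn here, read from left to right, is an azide-tetrazole ring closure.

Which bonds have to change between the left side and the right side? The structures settle that much. On the right, a five-membered ring of four nitrogen atoms and one carbon atom is fused to the six-membered ring, and the chlorophenyl group stays where it was. The one new bond is N3-N2, which closes that ring. C5-N9, N9-N1 and N1-N2 also change, as they become part of the new aromatic ring. The drawing leaves open the height of the barrier, the place of the transition state and the number of stages.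

Energies and bond orders now come in, and two conventions go with them: what follows is electronic energy at B3LYP-D3(BJ)/def2-SVP in the gas phase wherever nothing else is named, with each barrier counted from the minimum at the reactant end of the path; the charges are IAO charges and the bond orders are of Wiberg's kind, in the IAO basis.

The bond to watch along the path is N3-N2: at 26% of the stretch of the path in which the bonds change the electronic energy at B3LYP-D3(BJ)/def2-SVP in the gas phase is 19.1 kcal/mol above the minimum at the reactant end of the path, with N3-N2 at 2.20 Å (bond order 0.23).

Where does the transition state lie? The transition state lies at 48% of the stretch of the path in which the bonds change. How high does it stand? The calculation finds a barrier of 20.8 kcal/mol in electronic energy above the minimum at the reactant end of the path at B3LYP-D3(BJ)/def2-SVP in the gas phase. Beside it stands a barrier of 20.3 kcal/mol in electronic energy above the minimum at the reactant end of the path at ωB97M-V/def2-TZVP//B3LYP-D3(BJ)/def2-SVP in the gas phase. Is this transition state early or late? Judged by how far the bond changes have come, the transition state is early.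

In how many stages do the bonds change? Along the path the bonds change in one stage. And where does N3-N2 reach the middle of its change? N3-N2 reaches half of its change at 60% of the stretch of the path in which the bonds change.

Look again at N3-N2: at 96% of the stretch of the path in which the bonds change the electronic energy at B3LYP-D3(BJ)/def2-SVP in the gas phase is 7.2 kcal/mol above the minimum at the reactant end of the path, with N3-N2 at 1.45 Å (bond order 1.08).

The point at 96% of that stretch is not the path's end: its energy stands 5.4 kcal/mol above the minimum at the product end of the path. The calculation gives a 1.8 kcal/mol reaction energy in electronic energy between the minima at the two ends of the path at B3LYP-D3(BJ)/def2-SVP in the gas phase. This step's reaction energy is better taken from ωB97M-V/def2-TZVP, which on the same geometries gives -4.0 kcal/mol. In electronic energy the step is therefore downhill, not uphill.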